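The bond to be made and the bond to be broken can be read from `c1ccc(/[CH:2]=[CH:8]\[CH2:3][N:5]=[N+:9]=[N-:4])cc1>>c1ccc([C@H:2]([N:4]=[N+:9]=[N-:5])[CH:8]=[CH2:3])cc1`: N4-C2 forms and N5-C3 breaks. The step drawn here, read from left to right, is a [3,3]-sigmatropic shift of an allylic azide (Winstein rearrangement). The left side, `[N-:4]=[N+:9]=[N:5][CH2:3]/[CH:8]=[CH:2]\c1ccccc1`, is an open-chain allylic azide. Its three-carbon chain runs C2, C8, C3, with a double bond between C2 and C8, drawn cis: the phenyl ring on C2 and the methylene carbon C3 lie on the same side of that bond. C2 and C8 each carry one hydrogen, C3 carries two, and N5 joins the azide group to C3. The azide chain runs N5, N9, N4, with N9 as the central nitrogen and N4 as the terminal one. The right side, `[CH2:3]=[CH:8][C@@H:2]([N:4]=[N+:9]=[N-:5])c1ccccc1`, is an isomer of the left side. In it, C2 carries four different groups: the phenyl ring, one hydrogen, C8 and the azide nitrogen N4. C2 is therefore a stereocentre, drawn with one configuration. C3 is a terminal methylene group here, and N5 is the terminal nitrogen of the azide. C3-C8 rises to a double bond, and C8-C2 drops to a single bond. The geometries come from B3LYP-D3(BJ)/def2-SVP and stay the same at both levels; a reaction energy is the difference between the reactant and the product, each at its lowest located minimum; the energies are electronic, in the gas phase. This step's reaction energy reads 1.9 kcal/mol at B3LYP-D3(BJ)/def2-SVP and 0.2 kcal/mol at ωB97M-V/def2-TZVP, a shift of -1.7 kcal/mol. In this class, with 108 steps counted, the median shift is -1.6 kcal/mol and eight of ten fall between -2.5 kcal/mol and -0.5 kcal/mol; this step is among those counted and lies inside that span. With a further step of this class in hand, take 1.6 kcal/mol off the value at B3LYP-D3(BJ)/def2-SVP, and the result estimates that step's reaction energy at ωB97M-V/def2-TZVP, with a margin of 1.1 kcal/mol, as far as that span reaches from the median; the margin tells how well the one level can stand in for the other in this class, not how accurate either is. Applied to this step, the rule turns 1.9 kcal/mol into 0.3 kcal/mol (less 1.6 kcal/mol); the calculation at ωB97M-V/def2-TZVP has 0.2 kcal/mol, 0.1 kcal/mol away, inside the margin.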